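How far along its path does the saddle point of the step `CC(C)(C)[C:5](/[CH:8]=[C:7](/C)[O:9][CH:1]=O)=[O:2]>>CC(C)(C)/[C:5](=[CH:8]/[C:7](C)=[O:9])[O:2][CH:1]=O` lie, and where does that place stand among the steps of its class?

In the reactant `C/[C:7](=[CH:8]/[C:5](=[O:2])C(C)(C)C)[O:9][CH:1]=O`, C5 bears a tert-butyl group, is doubly bonded to O2 and singly bonded to C8, and so is a ketone carbon. C8 carries one hydrogen and is doubly bonded to C7. C7 bears a methyl group and is singly bonded to O9. O9 links C7 to C1. C1 carries one hydrogen and a doubly bonded oxygen, and that unit is a formyl group. O2 thus sits on the carbon with the tert-butyl group, and O9 sits on the carbon with the methyl group. The two oxygens are joined through the three carbons C5, C8 and C7, with C8 in the middle. In the product `C[C:7](=[O:9])/[CH:8]=[C:5](\[O:2][CH:1]=O)C(C)(C)C`, C5 still bears the tert-butyl group, but it is singly bonded to O2 and doubly bonded to C8. C7 still bears the methyl group and is now doubly bonded to O9, so C7 has become the ketone carbon and O2 carries the formyl group.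

The step drawn here, read from left to right, is a 1,5-shift of an acyl group between the two oxygens of an enol ester of a 1,3-dicarbonyl compound.

Between the two structures, one bond forms and one breaks. O2-C1 forms, and O9-C1 breaks. C1 passes from O9 to O2, and its hydrogen and its doubly bonded oxygen stay on it. Four further bonds change their order along the chain of O2, C5, C8, C7 and O9. C5-C8 rises to a double bond. C7-O9 rises to a double bond. O2-C5 drops to a single bond. C8-C7 drops to a single bond. No carbon-carbon bond forms or breaks, and the chain keeps its three carbons with the tert-butyl group on C5, the hydrogen on C8 and the methyl group on C7. Both sides of the step are enol esters of the same formyl group: on the left its oxygen link is O9 at the methyl end, and on the right it is O2 at the tert-butyl end.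

At B3LYP-D3(BJ)/def2-SVP in the gas phase: electronic energies, counted from the minimum at the reactant end of the path; a bond's progress is the share made of its change in Wiberg bond order between the path's two ends. The step has a barrier of 10.4 kcal/mol and a reaction energy of -0.4 kcal/mol. The saddle point in numbers: O2-C1 1.67 Å (bond order 0.54) and O9-C1 1.67 Å (bond order 0.54).

At the saddle point the two forming and breaking bonds have come 50% of their way on the mean; its class, 73 steps computed alike, has a median of 50%, with eight of ten from 49% to 51%: this step lies at that median. Of these steps the half with a reaction energy of +0.3 kcal/mol or under has its saddle points at a median of 50%, the other half at 51%: within a point of each other: in this class the two halves do not part; this step is of the half with the lower reaction energies. Three classes computed alike, in the order of their median reaction energies, each with that median and with the median of how far the bonds have come at its saddle points: 46 steps of the kind a 1,3-dipolar cycloaddition of a nitrile ylide to an alkyne: -91.5 kcal/mol, 16%; 299 steps of the kind a 1,3-dipolar cycloaddition of a sulfine (a thiocarbonyl oxide) to an alkene: -30.6 kcal/mol, 37%; this step's own class, 73 steps: +0.3 kcal/mol, 50%. A next step of this step's class has one point to allow for around the class's median: eight of ten or more of its steps keep within that. At the more reliable ωB97M-V/def2-TZVP the median reaction energy for the 1,3-dipolar cycloaddition of a sulfine to an alkene would be about -27 kcal/mol in place of -30.6 kcal/mol.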